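`C[C:9](=[O:7])[N:2](C)[CH:4]=O`

Ring first: at the saddle point the reacting atoms C4, N2, C9 and O7 form a ring of four atoms, and every bond that changes lies on it. The step as drawn: `C[C:9](=[O:7])[N:2](C)[CH:4]=O>>C/[C:9]([O:7][CH:4]=O)=[N:2]\C`. The steps of one class all share one pattern of changing bonds between the same elements; in this step a carbon-oxygen bond forms, a carbon-nitrogen bond breaks, a carbon-nitrogen single bond becomes a double bond and a carbon-oxygen double bond becomes a single bond; the members are steps that start from one molecule, taken from two public data sets and computed anew. The sorting looks at the changing bonds and at which of them share an atom, at nothing beyond in the molecule; the members hold up to 10 non-hydrogen atoms. The reactant is an open-chain imide, neutral as drawn, with no hydrogen on nitrogen. N2 carries three carbons: a methyl carbon, the acetyl carbon C9 and the formyl carbon C4. C9 bears a methyl group and the double-bonded O7, and C4 bears one hydrogen and a double-bonded oxygen of its own. The formyl group shifts from nitrogen to oxygen: N2-C4 breaks and C4-O7 forms. In the same step C9-O7 drops to a single bond and N2-C9 rises to a double bond. The product is an imidate with a formyl group on its oxygen: O7 now bears C4 and C9 by single bonds, C4 bears O7 in place of N2, and N2 bears C9, by the new double bond, and its methyl carbon. The two barriers are taken from the minimum at the reactant end of the path; one level serves throughout, B3LYP-D3(BJ)/def2-SVP in the gas phase, for geometries and harmonic frequencies too; in this class one molecule passes through the saddle point. Vibrations keep half a quantum each even at absolute zero: the zero-point energy; its change on the way to the saddle point goes into the barrier. A correction of -1.7 kcal/mol leads from this step's barrier of 41.7 kcal/mol in electronic energy to 40.0 kcal/mol with zero-point energy. In the 111 steps counted for this class the median correction is -2.5 kcal/mol, four in five from -2.8 kcal/mol to -1.6 kcal/mol; this step's correction lies inside that range. For a further step of the class: its electronic barrier less 2.5 kcal/mol, margin 0.9 kcal/mol: enough in at least four of five counted steps. For this step the median correction gives 39.2 kcal/mol, the computed barrier 40.0 kcal/mol: a gap of 0.8 kcal/mol, inside the margin.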